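A: Start with what sits on the reacting atoms of `O=C(c1ccco1)[C@H]1C[C@H:4]2[N:8]=[CH:1][C@@H:9]1[N:2]=[N:6]2`. C4 and C9 are bridgehead carbons, each with one hydrogen. One bridge between them is the nitrogen pair N2 and N6, joined by a double bond. A second bridge runs through C1 and N8, also joined by a double bond. The third bridge holds a methylene on C4 and, on C9, a ring carbon that carries a ketone with a furan ring on its other side.

B: So the carbon bearing the ketone is a neighbour of C9, and the methylene stands between that carbon and C4. Which bonds change?

A: C9-N2 and N6-C4 break, and dinitrogen, `[N:2]#[N:6]`, leaves. N2-N6 rises to a triple bond. In the remaining ring, C9-C1 rises to a double bond, C4-N8 rises to a double bond, and N8-C1 drops to a single bond. The product `O=C(c1ccco1)[C@@H]1C=CN=CC1` keeps a six-membered ring with the ketone on it.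

B: Where do the structures of the calculation come from?

A: The saddle point and the minima on both sides were optimised at B3LYP-D3(BJ)/def2-SVP. Every other level here is a single point on those geometries.

B: Then two things are open. How high is the barrier at each level, and how large is the reaction energy?

A: Begin with the level of the geometries. Barriers are counted from the reactant at its lowest located minimum; unless something else is named they are given in electronic energy, in the gas phase, at B3LYP-D3(BJ)/def2-SVP. For this step the calculation gives a barrier of 7.5 kcal/mol in electronic energy above the reactant at its lowest located minimum at B3LYP-D3(BJ)/def2-SVP in the gas phase.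

B: And with M06-2X/6-31G(d)?

A: Single points there yield a barrier of 11.0 kcal/mol in electronic energy above the reactant at its lowest located minimum at M06-2X/6-31G(d)//B3LYP-D3(BJ)/def2-SVP in the gas phase.

B: Now the basis set changes.

A: The step then has a barrier of 10.4 kcal/mol in electronic energy above the reactant at its lowest located minimum at M06-2X/def2-TZVP//B3LYP-D3(BJ)/def2-SVP in the gas phase.

B: Same basis set, another functional.

A: Here the step shows a barrier of 11.7 kcal/mol in electronic energy above the reactant at its lowest located minimum at ωB97M-V/def2-TZVP//B3LYP-D3(BJ)/def2-SVP in the gas phase.

B: What about the whole step, from `O=C(c1ccco1)[C@H]1C[C@H]2N=C[C@@H]1N=N2` to `O=C(c1ccco1)[C@@H]1C=CN=CC1` and `N#N`?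

A: The geometries' own level assigns it a -30.1 kcal/mol reaction energy in electronic energy between the separate, relaxed molecules of the two sides at B3LYP-D3(BJ)/def2-SVP in the gas phase. The first single point brings a -28.7 kcal/mol reaction energy in electronic energy between the separate, relaxed molecules of the two sides at M06-2X/6-31G(d)//B3LYP-D3(BJ)/def2-SVP in the gas phase. The second brings a -34.8 kcal/mol reaction energy in electronic energy between the separate, relaxed molecules of the two sides at M06-2X/def2-TZVP//B3LYP-D3(BJ)/def2-SVP in the gas phase. The third brings a -32.9 kcal/mol reaction energy in electronic energy between the separate, relaxed molecules of the two sides at ωB97M-V/def2-TZVP//B3LYP-D3(BJ)/def2-SVP in the gas phase.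

B: Back to the saddle point, in the same order of levels. What is the shift for the first single point?

A: Set against B3LYP-D3(BJ)/def2-SVP, M06-2X/6-31G(d)//B3LYP-D3(BJ)/def2-SVP raises the barrier, counted from the reactant at its lowest located minimum, by 3.5 kcal/mol, both in electronic energy in the gas phase.

B: And once the basis set has changed?

A: Set against B3LYP-D3(BJ)/def2-SVP, M06-2X/def2-TZVP//B3LYP-D3(BJ)/def2-SVP raises the barrier, counted from the reactant at its lowest located minimum, by 2.9 kcal/mol, both in electronic energy in the gas phase.

B: And for the other functional?

A: Set against B3LYP-D3(BJ)/def2-SVP, ωB97M-V/def2-TZVP//B3LYP-D3(BJ)/def2-SVP raises the barrier, counted from the reactant at its lowest located minimum, by 4.1 kcal/mol, both in electronic energy in the gas phase.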